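`C=[CH:4][CH:3]1C[CH:6](N)[C:9]1=O`

The amino group sits on C6, and next to it in the four-membered ring stands C9, the carbonyl carbon. C3 is bonded to C9 and carries the vinyl group, whose inner carbon is C4. We write the whole change on the board: `C=[CH:4][CH:3]1C[CH:6](N)[C:9]1=O>>C=[CH:4][C:9](=O)[CH:3]1C[CH:6]1N`. Reading across, we see that C6-C9 breaks and C3-C4 breaks, while C6-C3 forms and C9-C4 forms. The drawing on the left has a four-membered ring, and the drawing on the right has a three-membered ring. All four bonds belong to one step, and the reacting atoms form a ring of four at the transition state.

What should we make of this from the structures alone? The forecaster reasoned that the amino group would make C6-C9 the weakest link. Stretching that bond would put positive charge on C6 and negative charge on the carbonyl fragment. The nitrogen lone pair should stabilise the positive end. So C6-C9 should lengthen well before C6 comes near C3. The forecaster pictured a path in two stages through a single saddle. Cleavage of C6-C9 would dominate the opening stage, and the other three bonds should reorganise in the second. The forecaster judged that the transition state would lie midway, since the cleavage should be advanced while the new bonds would be only partly formed. The forecaster thought the barrier should be set by breaking a carbon-carbon sigma bond in a neutral molecule. The forecaster argued that the product side should give limited help.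

Now we go to the path itself. Before we write down any energy, we fix our terms: unless something else is named, an energy here is an electronic energy at B3LYP-D3(BJ)/def2-SVP in the gas phase, and a barrier is counted from the minimum at the reactant end of the path. For the bonds, by bond order is meant the Wiberg bond order in the IAO basis, by charge the IAO charge. We put our eye on C6-C9 and C3-C4, and beside them on C6-C3 and C9-C4. At 2% of the stretch of the path in which the bonds change the electronic energy at B3LYP-D3(BJ)/def2-SVP in the gas phase is 22.2 kcal/mol above the minimum at the reactant end of the path, with C6-C3 at 2.19 Å (bond order 0.02), C9-C4 at 2.15 Å (0.07), C6-C9 at 1.63 Å (0.86), C3-C4 at 1.59 Å (0.93).

Where does the transition state lie? The transition state comes at 36% of the stretch of the path in which the bonds change. The blind forecast that the transition state would be central holds: judged by how far the bond changes have come at the transition state, 49% on average (under 40% early, over 60% late), the transition state is central; the per cent of the stretch says where it lies on the way, which is another measure.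

Now the height of that saddle. The climb comes out as a barrier in electronic energy above the minimum at the reactant end of the path at ωB97M-V/def2-TZVP//B3LYP-D3(BJ)/def2-SVP in the gas phase that comes to 82.9 kcal/mol. Alongside it stands a barrier in electronic energy above the minimum at the reactant end of the path at B3LYP-D3(BJ)/def2-SVP in the gas phase that comes to 79.6 kcal/mol. The blind forecast of 45.0 kcal/mol for the barrier in electronic energy above the minimum at the reactant end of the path at B3LYP-D3(BJ)/def2-SVP in the gas phase was 34.6 kcal/mol too low.

Do the bonds change together or one after the other? The blind forecast that C6-C9 would change before C6-C3 along the path holds: along the path C6-C3 lags behind C6-C9. The forecast that the path would run in two stages does not hold: along the path the bonds change in one stage. We take C6-C9 and C6-C3 on their own. C6-C9 reaches half of its change at 39% of the stretch of the path in which the bonds change, and C6-C3 reaches half of its change at 78% of that stretch.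

We turn to C3-C4 and C6-C9, the two bonds that break, and to C6-C3, the bond that closes the three-membered ring. At 75% of the stretch of the path in which the bonds change the electronic energy at B3LYP-D3(BJ)/def2-SVP in the gas phase is 35.4 kcal/mol above the minimum at the reactant end of the path, with C6-C3 at 2.15 Å (bond order 0.41), C9-C4 at 1.50 Å (0.98), C6-C9 at 2.45 Å (0.08), C3-C4 at 2.44 Å (0.01). At 75% of that stretch the path is not yet at its end: the energy there lies 31.4 kcal/mol above the minimum at the product end of the path. The calculation gives a 4.0 kcal/mol reaction energy in electronic energy between the minima at the two ends of the path at B3LYP-D3(BJ)/def2-SVP in the gas phase.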